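In `O[CH3:3].C[CH2:1][CH:4]=O>>C[CH3:1].O=[CH:4][CH2:3]O` the bonds to make are C1-H3 and C4-C3, and the bonds to break are C3-H3 and C1-C4. This step is classed by the bonds that change in it: a carbon-carbon bond forms, a carbon-hydrogen bond forms, a carbon-carbon bond breaks and a carbon-hydrogen bond breaks; the other members are steps that start from two molecules, taken from a public data set and computed anew, that share this pattern. Membership goes by the changing bonds and by which of them share an atom, not by what else the molecules bear; the largest member has 10 non-hydrogen atoms.

The alcohol here is methanol, `[CH3:3]O`. Its carbon is C3, which carries the hydroxyl oxygen and three hydrogens, one of them H3. The aldehyde is propanal, `C[CH2:1][CH:4]=O`. Its carbonyl carbon is C4, which carries the doubly bonded oxygen and one hydrogen and is tied to the methylene carbon C1. C1 in turn carries two hydrogens and a methyl group. Neither molecule has a ring or a formal charge. Of the two bonds to break, C3-H3 sits on the carbon that bears the hydroxyl oxygen, and C1-C4 is the single bond that joins the carbonyl carbon to the chain. At the saddle point the reacting atoms C1, C4, C3 and H3 form a ring of four atoms. The reactants hold one carbon and three carbons, and the products hold two and two. New on the product side are ethane, `C[CH3:1]`, where C1 bears the former H3 in place of C4, and glycolaldehyde, `O=[CH:4][CH2:3]O`, where C4-C3 is the new bond and C3 bears C4 in place of H3.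

Measured from the separated molecules, the two barriers share one level, B3LYP-D3(BJ)/def2-SVP, which also gave geometries and harmonic frequencies; each gas counts as ideal, 1 atm, 298.15 K; in this class two molecules meet at the saddle point. From electronic to Gibbs free energy a barrier adds three changes: zero-point energy, thermal enthalpy, and entropy times minus the temperature. In electronic energy the barrier is 73.7 kcal/mol, in free energy 84.4 kcal/mol: this step's correction comes to +10.7 kcal/mol. Taken alone the entropy term amounts to +12.2 kcal/mol; joining two freely moving molecules into one unit at the saddle point trades translation and rotation for vibration. Counted over 85 of the class's steps, the correction has a median of +9.8 kcal/mol; the middle four fifths reach from +8.4 kcal/mol to +11.1 kcal/mol; the step told here lies inside that range. For a further step of the class: its electronic barrier plus 9.8 kcal/mol, margin 1.4 kcal/mol: enough in at least four of five counted steps. Checked on this step itself: 83.5 kcal/mol from the rule, 84.4 kcal/mol from the calculation, a distance of 0.9 kcal/mol, inside the margin.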